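I read the groups first, in `F[C:5]([CH:7]=[CH2:9])=[CH2:6].c1coc(C[CH:3]=[O:4])c1>>F[C:5]1=[CH:7][CH2:9][C@H:3](Cc2ccco2)[O:4][CH2:6]1`. Fluorine sits on C5, and C5 is bonded to both C6 and C7. C6 is a bare methylene end, and so is C9 at the other end of the chain. C7 carries a single hydrogen. The aldehyde carbon C3 carries one hydrogen, the oxygen O4 and a methylene group that leads to the furan ring. The furan ring stands one carbon away from C3.

Now the bonds. In the product C9 is joined to C3, so C9-C3 forms. C6 is joined to O4, so C6-O4 forms. Two bonds form. C3-O4 drops to a single bond. C5-C6 drops to a single bond, and so does C9-C7. C7-C5 rises to a double bond. The product is a six-membered ring holding one oxygen, and fluorine stays on C5. As drawn, from left to right, this step is a hetero-Diels-Alder reaction of a diene with a heterodienophile.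

What should it cost? The forecaster reasoned that fluorine would leave the diene a weak nucleophile. It judged that the aldehyde would be a weak partner too. The forecaster concluded that this pairing would be sluggish. Where the step ends is the second question. The forecaster reasoned that trading two pi bonds for two sigma bonds should release energy. It thought that the strong carbonyl pi bond would trim that gain.

The transition state in the calculation is exo, and its reacting atoms form a ring of six atoms. I want one number now, so I fix the terms. The setting, unless another is named: electronic energy, ωB97M-V/def2-TZVP//B3LYP-D3(BJ)/def2-SVP, the gas phase, with a barrier measured from the separated molecules. For this saddle point the calculation gives a 28.9 kcal/mol barrier in electronic energy above the separated molecules at ωB97M-V/def2-TZVP//B3LYP-D3(BJ)/def2-SVP in the gas phase. On the height of that climb, the blind forecast of 27.0 kcal/mol for the barrier in electronic energy above the separated molecules at ωB97M-V/def2-TZVP//B3LYP-D3(BJ)/def2-SVP in the gas phase turned out 1.9 kcal/mol too low, which counts as a hit.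

I committed to one zero, and now I move it. The two partners also form a complex, a minimum at the reactant end of the path. Counted afresh, the climb is a 31.7 kcal/mol barrier in electronic energy above the complex of the two partners at ωB97M-V/def2-TZVP//B3LYP-D3(BJ)/def2-SVP in the gas phase. The two zeros get their own comparison next. Counted from the complex of the two partners the barrier in electronic energy at B3LYP-D3(BJ)/def2-SVP in the gas phase is 3.4 kcal/mol higher than counted from the separated molecules. One caution: in a basis of this size each partner borrows the other's basis functions once the two are close, which lowers the complex and the transition state by a few kcal/mol against the separated molecules (basis-set superposition).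

Now the level of theory. Keeping the structures of the saddle point and of the minima on both sides as B3LYP-D3(BJ)/def2-SVP gave them, the barrier in electronic energy above the separated molecules in the gas phase is 23.8 kcal/mol at B3LYP-D3(BJ)/def2-SVP, 30.0 kcal/mol at B3LYP/6-31G(d), 25.6 kcal/mol at M06-2X/6-31G(d) and 28.9 kcal/mol at ωB97M-V/def2-TZVP. I take the shifts one at a time. In electronic energy in the gas phase, the change from B3LYP-D3(BJ)/def2-SVP to B3LYP/6-31G(d)//B3LYP-D3(BJ)/def2-SVP raises the barrier, counted from the separated molecules, by 6.2 kcal/mol. In electronic energy in the gas phase, the change from B3LYP-D3(BJ)/def2-SVP to M06-2X/6-31G(d)//B3LYP-D3(BJ)/def2-SVP raises the barrier, counted from the separated molecules, by 1.8 kcal/mol.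

Last comes where the step leads. The path shows a reaction energy that comes to -25.0 kcal/mol in electronic energy between the minima at the two ends of the path at ωB97M-V/def2-TZVP//B3LYP-D3(BJ)/def2-SVP in the gas phase. The same path shows a reaction energy that comes to -23.2 kcal/mol in electronic energy between the minima at the two ends of the path at B3LYP-D3(BJ)/def2-SVP in the gas phase. The two sides show a reaction energy that comes to -28.2 kcal/mol in electronic energy between the separate, relaxed molecules of the two sides at ωB97M-V/def2-TZVP//B3LYP-D3(BJ)/def2-SVP in the gas phase. The blind forecast of -19.0 kcal/mol for the reaction energy in electronic energy between the separate, relaxed molecules of the two sides at ωB97M-V/def2-TZVP//B3LYP-D3(BJ)/def2-SVP in the gas phase turned out 9.2 kcal/mol too high.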